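Look at this reaction with me: `O(C)c1cc(cc(c1OC)OC)/[CH:7]=[CH:3]/C(=O)O/N=C/c1ccco1.[CH:9]1=[CH:6]C[CH:2]=[CH:4]1>>c1(OC)c(OC)c(OC)cc(c1)[C@@H:7]1[C@@H:6]2[CH:9]=[CH:4][C@@H:2](C2)[C@H:3]1C(=O)O/N=C/c1ccco1`. Start with the groups. In the substrate, C7 and C3 are the two alkene carbons, and each carries one hydrogen. C7 also bears a phenyl ring with three methoxy groups. C3 bears a carbonyl group, whose other oxygen is bonded to a nitrogen, and that nitrogen is double-bonded to a carbon carrying a furan ring. In the cyclopentadiene, the methylene carbon of the ring sits between C6 and C2, the outer carbons of the double bonds C6-C9 and C4-C2. The ring carries no other group.

What has to change? C7-C6 forms and C3-C2 forms. C7-C3 becomes a single bond, C6-C9 becomes a single bond, C4-C2 falls to a single bond, and C9-C4 becomes double. This is a Diels-Alder reaction. The neural network potential OrbMol v2 gave the geometries and energies. The potential was trained to match ωB97M-V with def2-TZVPD. Geometries and energies both include a correction from a small network trained on similar steps at the potential's target DFT level.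

So what do you want to know? How long are the new bonds at the saddle point, and does one come further than the other? Take the lengths. C3-C2 at the transition state, 2.24 Å, is longer than C7-C6, 2.16 Å. Compare C7-C6 measuring 1.57 Å at the product end of the path and C3-C2 measuring 1.57 Å at the product end.

What about the bonds of the two partners? A word on terms: the charges and the Wiberg bond orders are from GFN2-xTB. The new bonds show a C7-C6 bond order of 0.34 at the saddle and a C3-C2 bond order of 0.30. The alkene bond of the substrate has a C7-C3 bond order of 1.41. In the ring of the cyclopentadiene, you read a C6-C9 bond order of 1.44, a C9-C4 bond order of 1.41 and a C4-C2 bond order of 1.46.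

Which partner gives electrons? The cyclopentadiene has given up electron density at the saddle point, and the substrate has taken up electron density at the transition state.

Now, how large is the barrier? For the energies, gas-phase electronic energy is meant, counted from the separate molecules. For this step, the computation gives an activation barrier of 13.1 kcal/mol. And what about the two sides of the step? Here you have an energy of reaction of -26.7 kcal/mol between the separate, relaxed molecules of both sides. The path was traced from one starting conformer. The carbonyl group on the alkene lies away from the diene (exo), and the other approach is not told here.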